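In `[CH2:3]=[S+:4][O-:5].COC(=O)[C:6]#[C:1]c1ccccc1>>COC(=O)[C:6]1=[C:1](c2ccccc2)[CH2:3][S:4][O:5]1`, C6 of the triple bond carries the ester group and C1 carries the phenyl ring. C3 is the methylene end of the three-atom unit, S4 stands in its middle and O5 is its other end. The sulfine has a formal plus on S4 and a formal minus on O5, and the product has neither charge. C3-C1 and O5-C6 are the two new bonds, and the product is a ring of five atoms. C3-S4 drops to a single bond and C1-C6 to a double bond in the same step.

The step drawn here, read from left to right, is a 1,3-dipolar cycloaddition of a sulfine (a thiocarbonyl oxide) to an alkyne.

What height should the barrier have? The forecaster reasoned that the ester would make C1 the electrophilic site of the alkyne. It expected the C3-C1 bond to run ahead of O5-C6. The forecaster argued that this unevenness and the electron-poor alkyne would ease the climb. It expected the sulfine to be a dipole of no special reactivity and the phenyl on C1 to resist the forming bond.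

What should the reaction release? The forecaster reasoned that two sigma bonds would replace two pi bonds and that the charge separation of the dipole would be quenched. It expected the conjugated alkene of the product to help. The weak sulfur-oxygen single bond and the stabilized dipole should pull the other way.

How high is the saddle point? At the transition state the reacting atoms form a ring of five atoms. What follows is electronic energy at ωB97M-V/def2-TZVP on geometries from B3LYP-D3(BJ)/def2-SVP in the gas phase wherever nothing else is named, with each barrier counted from the separated molecules. The calculation places this saddle point at a barrier of 22.4 kcal/mol in electronic energy above the separated molecules at ωB97M-V/def2-TZVP//B3LYP-D3(BJ)/def2-SVP in the gas phase. The blind forecast of 17.0 kcal/mol for the barrier in electronic energy above the separated molecules at ωB97M-V/def2-TZVP//B3LYP-D3(BJ)/def2-SVP in the gas phase came out 5.4 kcal/mol too low.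

What happens to that figure when the kind of energy changes? The first correction is zero-point energy, which gives a barrier of 23.4 kcal/mol in electronic energy with zero-point energy above the separated molecules at ωB97M-V/def2-TZVP//B3LYP-D3(BJ)/def2-SVP in the gas phase. Enthalpy comes next, with a barrier of 23.0 kcal/mol in enthalpy above the separated molecules at ωB97M-V/def2-TZVP//B3LYP-D3(BJ)/def2-SVP in the gas phase. Going from electronic energy to enthalpy at B3LYP-D3(BJ)/def2-SVP in the gas phase moves the barrier, counted from the separated molecules, by 0.6 kcal/mol, which counts as about the same.

The height that enters a rate is the difference between the transition state and the starting molecules at a chosen temperature and standard state. The harmonic treatment yields a barrier of 36.0 kcal/mol in free energy (harmonic, 1 atm) above the separated molecules at ωB97M-V/def2-TZVP//B3LYP-D3(BJ)/def2-SVP in the gas phase. Going from electronic energy to free energy (harmonic, 1 atm) at B3LYP-D3(BJ)/def2-SVP in the gas phase raises the barrier, counted from the separated molecules, by 13.6 kcal/mol. The treatment of low modes is the next choice, and it gives a barrier of 36.5 kcal/mol in free energy (low modes after Grimme, 1 atm) above the separated molecules at ωB97M-V/def2-TZVP//B3LYP-D3(BJ)/def2-SVP in the gas phase.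

The standard state is the last choice. The harmonic figure then stands at a barrier of 34.1 kcal/mol in free energy (harmonic, 1 M) above the separated molecules at ωB97M-V/def2-TZVP//B3LYP-D3(BJ)/def2-SVP in the gas phase. With the low modes treated after Grimme, the step has a barrier of 34.6 kcal/mol in free energy (low modes after Grimme, 1 M) above the separated molecules at ωB97M-V/def2-TZVP//B3LYP-D3(BJ)/def2-SVP in the gas phase.

Where does the step lead? The path has a reaction energy of -44.6 kcal/mol in electronic energy between the minima at the two ends of the path at ωB97M-V/def2-TZVP//B3LYP-D3(BJ)/def2-SVP in the gas phase. The same path shows a reaction energy of -54.4 kcal/mol in electronic energy between the minima at the two ends of the path at B3LYP-D3(BJ)/def2-SVP in the gas phase. The two sides have a reaction energy of -49.2 kcal/mol in electronic energy between the separate, relaxed molecules of the two sides at ωB97M-V/def2-TZVP//B3LYP-D3(BJ)/def2-SVP in the gas phase. The blind forecast of -37.0 kcal/mol for the reaction energy in electronic energy between the separate, relaxed molecules of the two sides at ωB97M-V/def2-TZVP//B3LYP-D3(BJ)/def2-SVP in the gas phase came out 12.2 kcal/mol too high.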